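Look at the bonds in `COCCC[S:3]C.C[C:5](=[O:1])[O:6][OH:2]>>COCCC[S@:3](C)=[O:2].C[C:5]([OH:1])=[O:6]`: S3-O2 forms, H2-O1 forms, O2-H2 breaks and O2-O6 breaks. On the sulfide side S3 carries a methyl group and a chain of three methylene units that ends in a methoxy group, and these stay in place. On the peracid side O2 is the outer oxygen of the peroxide link, and H2 stands on it. In the drawn product O2 stands on S3 and the former H2 stands on O1. C5-O1 drops to a single bond and O6-C5 rises to a double bond. Before trusting any number, a sceptic asks what kind of step this is and what its barrier can be taken to mean.

The step drawn here, read from left to right, is an oxidation of a sulfide or thiophene at sulfur by a peracid. The barrier is computed for the neutral sulfide and the neutral peracid in the gas phase, so it gives no rate, and this step alone does not show how a sulfide compares with its sulfoxide.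

The next thing to know is where the structures come from. The saddle point and the minima on both sides were optimised at B3LYP-D3(BJ)/def2-SVP in the gas phase, and every other level here is a single point on those geometries. Three questions stand open. How high is the barrier at the geometry's own level? What do the other levels give for the same saddle point? And how far does each of them lie from the geometry's own number?

Unless something else is named, an energy here is an electronic energy at B3LYP-D3(BJ)/def2-SVP in the gas phase and a barrier is counted from the separated molecules. The optimised saddle point carries a barrier of 2.0 kcal/mol in electronic energy above the separated molecules at B3LYP-D3(BJ)/def2-SVP in the gas phase. The single point that keeps the basis set of the geometry's level carries a barrier of 7.7 kcal/mol in electronic energy above the separated molecules at B3LYP/def2-SVP//B3LYP-D3(BJ)/def2-SVP in the gas phase. Then the basis set changes, and the calculation arrives at a barrier of 7.7 kcal/mol in electronic energy above the separated molecules at B3LYP/6-31G(d)//B3LYP-D3(BJ)/def2-SVP in the gas phase. The last single point brings a barrier of 15.1 kcal/mol in electronic energy above the separated molecules at M06-2X/6-311+G(d,p)//B3LYP-D3(BJ)/def2-SVP in the gas phase.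

The sceptic also wants the distance between the two sides of the step, at each of the same levels. The geometry's own level returns a -31.7 kcal/mol reaction energy in electronic energy between the separate, relaxed molecules of the two sides at B3LYP-D3(BJ)/def2-SVP in the gas phase. The single point on the same basis set returns a -29.5 kcal/mol reaction energy in electronic energy between the separate, relaxed molecules of the two sides at B3LYP/def2-SVP//B3LYP-D3(BJ)/def2-SVP in the gas phase. With the basis set changed, there is a -29.4 kcal/mol reaction energy in electronic energy between the separate, relaxed molecules of the two sides at B3LYP/6-31G(d)//B3LYP-D3(BJ)/def2-SVP in the gas phase. The last single point brings a -34.1 kcal/mol reaction energy in electronic energy between the separate, relaxed molecules of the two sides at M06-2X/6-311+G(d,p)//B3LYP-D3(BJ)/def2-SVP in the gas phase.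

Now back to the barriers and the third question, level by level. For the single point with the changed basis set, from B3LYP-D3(BJ)/def2-SVP to B3LYP/6-31G(d)//B3LYP-D3(BJ)/def2-SVP the barrier, counted from the separated molecules, rises by 5.7 kcal/mol (this shift includes the effect of dropping the dispersion correction); both barriers are in electronic energy in the gas phase. For the last single point, from B3LYP-D3(BJ)/def2-SVP to M06-2X/6-311+G(d,p)//B3LYP-D3(BJ)/def2-SVP the barrier, counted from the separated molecules, rises by 13.1 kcal/mol; both barriers are in electronic energy in the gas phase. One item is left: does the dispersion term carry a number of its own? At B3LYP-D3(BJ)/def2-SVP, in electronic energy, the D3(BJ) dispersion term lowers the barrier, counted from the separated molecules, by 5.7 kcal/mol. Outside that comparison, ωB97M-V/def2-TZVP, which benchmarks usually find more accurate, gives this step a reaction energy of -43.6 kcal/mol on the same geometries. ωB97M-V/def2-TZVP also gives this step a barrier of 14.6 kcal/mol, though there it is not clearly the better level.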